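In the azide `CS(=O)(=O)[N:3]=[N+:1]=[N-:9]` a methylsulfonyl group sits on N3, N1 carries the formal positive charge, and N9 at the end of the chain carries the formal negative one. In the alkene `C/[CH:2]=[CH:4]/CO` the double bond joins C2, which bears a methyl group, to C4, which bears a hydroxymethyl group. The product drawn is `CS(=O)(=O)[N:3]1[N:1]=[N:9][C@H:2](C)[C@H:4]1CO`, where N3 is bonded to C4, N9 is bonded to C2, and a ring of five atoms has closed.

The step drawn here, read from left to right, is a 1,3-dipolar cycloaddition of an azide to an alkene.

Two bonds form, N3-C4 and N9-C2. N3-N1 drops to a single bond. C4-C2 drops to a single bond as well.

How high is the climb to the saddle point of this step? From which point is it counted, and what becomes of the number when the method of calculation changes? A barrier needs its terms stated. Energies are given in electronic energy at ωB97M-V/def2-TZVP//B3LYP-D3(BJ)/def2-SVP in the gas phase and a barrier is counted from the separated molecules, unless something else is named. For this saddle point the calculation finds a 16.4 kcal/mol barrier in electronic energy above the separated molecules at ωB97M-V/def2-TZVP//B3LYP-D3(BJ)/def2-SVP in the gas phase.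

From where else can the count begin? The two partners also form a complex, the minimum at the reactant end of the path. That complex is a starting point of its own, and from it the step has a 24.2 kcal/mol barrier in electronic energy above the complex of the two partners at ωB97M-V/def2-TZVP//B3LYP-D3(BJ)/def2-SVP in the gas phase.

How far apart do the two starting points lie? Counted from the complex of the two partners the barrier in electronic energy at B3LYP-D3(BJ)/def2-SVP in the gas phase is 12.3 kcal/mol higher than counted from the separated molecules. Keep basis-set superposition in mind: with a double-zeta basis, partners that sit close use each other's basis functions, so the complex and the saddle point both come out a few kcal/mol too low relative to the separated molecules.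

What becomes of the barrier when the structures stay and the level of theory changes? For this one saddle point, level after level on the same structures (the saddle point and the minima on both sides, from B3LYP-D3(BJ)/def2-SVP), the barrier in electronic energy above the separated molecules in the gas phase reads 7.1 kcal/mol at B3LYP-D3(BJ)/def2-SVP, 19.0 kcal/mol at M06-2X/def2-TZVP, 13.3 kcal/mol at PBE0-D3(BJ)/def2-TZVP, 12.4 kcal/mol at ωB97X-D/def2-SVP and 16.4 kcal/mol at ωB97M-V/def2-TZVP.

Each of these values can also be read against the level that produced the geometry. For the first comparison, set against B3LYP-D3(BJ)/def2-SVP, M06-2X/def2-TZVP//B3LYP-D3(BJ)/def2-SVP raises the barrier, counted from the separated molecules, by 11.9 kcal/mol; both barriers are in electronic energy in the gas phase. Next, set against B3LYP-D3(BJ)/def2-SVP, PBE0-D3(BJ)/def2-TZVP//B3LYP-D3(BJ)/def2-SVP raises the barrier, counted from the separated molecules, by 6.2 kcal/mol; both barriers are in electronic energy in the gas phase. Closing this series, set against B3LYP-D3(BJ)/def2-SVP, ωB97X-D/def2-SVP//B3LYP-D3(BJ)/def2-SVP raises the barrier, counted from the separated molecules, by 5.3 kcal/mol; both barriers are in electronic energy in the gas phase.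

What does a surrounding continuum do to the count? Two media enter here, each with two models. For the first model, going from the gas phase to a conductor-like polarizable continuum model of acetonitrile at B3LYP-D3(BJ)/def2-SVP, in electronic energy, raises the barrier, counted from the separated molecules, by 3.6 kcal/mol. With the second model of the same medium, going from the gas phase to the SMD (solvation model based on density) continuum model of acetonitrile at B3LYP-D3(BJ)/def2-SVP, in electronic energy, raises the barrier, counted from the separated molecules, by 2.0 kcal/mol. The other medium comes next, and going from the gas phase to a conductor-like polarizable continuum model of toluene at B3LYP-D3(BJ)/def2-SVP, in electronic energy, raises the barrier, counted from the separated molecules, by 2.1 kcal/mol. With its second model, going from the gas phase to the SMD (solvation model based on density) continuum model of toluene at B3LYP-D3(BJ)/def2-SVP, in electronic energy, moves the barrier, counted from the separated molecules, by 0.6 kcal/mol: the two values count as about the same.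

Where does the step lead, once the ring has closed?

The path has a reaction energy that comes to -21.6 kcal/mol in electronic energy between the minima at the two ends of the path at B3LYP-D3(BJ)/def2-SVP in the gas phase.

The step has a reaction energy that comes to -26.0 kcal/mol in electronic energy between the minima at the two ends of the path at ωB97M-V/def2-TZVP//B3LYP-D3(BJ)/def2-SVP in the gas phase.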